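How high is the barrier of this step, given that one saddle point can be quoted as several different numbers?

Start with the drawing: `CN(C)C(=O)[N-:9]/[N+:4](C)=[N:1]/C.Br[C:8]#[CH:3]>>CN(C)C(=O)[N:9]1[N:4](C)[N:1](C)[CH:3]=[C:8]1Br`. N9 carries the formal negative charge and a dimethylcarbamoyl group. N4 next to it carries the formal positive charge and a methyl group, and N1 carries a second methyl group. On the other partner, C8 bears the bromine and C3 bears a hydrogen. N1-C3 and N9-C8 form, closing a five-membered ring. N1-N4 drops to a single bond.

As drawn, from left to right, this step is a 1,3-dipolar cycloaddition of an azimine to an alkyne.

The forecaster reasoned that the nitrogen-nitrogen pi bonding given up would be weak, so N9 could attack readily. The forecaster argued that the carbamoyl group should damp that end, and that the alkyne would be only weakly activated. Pairing N9 with C8 and N1 with C3 should impose no extra penalty. For the reaction energy, the forecaster reasoned that two strong bonds between nitrogen and carbon would replace one alkyne pi bond and the weak pi bonding of the dipole. The forecaster concluded that the step should run downhill.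

Now for numbers, and one convention to keep in mind: unless something else is named, an energy here is an electronic energy at ωB97M-V/def2-TZVP on geometries from B3LYP-D3(BJ)/def2-SVP in the gas phase, and a barrier is counted from the separated molecules. The calculation finds a 14.5 kcal/mol barrier in electronic energy above the separated molecules at ωB97M-V/def2-TZVP//B3LYP-D3(BJ)/def2-SVP in the gas phase. The blind forecast of 13.0 kcal/mol for the barrier in electronic energy above the separated molecules at ωB97M-V/def2-TZVP//B3LYP-D3(BJ)/def2-SVP in the gas phase was 1.5 kcal/mol too low, which counts as a hit.

That bare value is the bottom of a ladder. Its next rung is a 15.6 kcal/mol barrier in electronic energy with zero-point energy above the separated molecules at ωB97M-V/def2-TZVP//B3LYP-D3(BJ)/def2-SVP in the gas phase. Then comes a 14.8 kcal/mol barrier in enthalpy above the separated molecules at ωB97M-V/def2-TZVP//B3LYP-D3(BJ)/def2-SVP in the gas phase.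

The free energy of activation is the difference in free energy between the saddle point and the starting point, the quantity that enters the rate of the step.

The rung for it is a 27.8 kcal/mol barrier in free energy (harmonic, 1 atm) above the separated molecules at ωB97M-V/def2-TZVP//B3LYP-D3(BJ)/def2-SVP in the gas phase. A different treatment of the low modes brings a 28.0 kcal/mol barrier in free energy (low modes after Grimme, 1 atm) above the separated molecules at ωB97M-V/def2-TZVP//B3LYP-D3(BJ)/def2-SVP in the gas phase. A different standard state brings a 25.9 kcal/mol barrier in free energy (harmonic, 1 M) above the separated molecules at ωB97M-V/def2-TZVP//B3LYP-D3(BJ)/def2-SVP in the gas phase. The two changes at once bring a 26.1 kcal/mol barrier in free energy (low modes after Grimme, 1 M) above the separated molecules at ωB97M-V/def2-TZVP//B3LYP-D3(BJ)/def2-SVP in the gas phase.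

Every count so far began at the separated molecules. The two partners also form a complex at the reactant end of the path, and that minimum is a starting point of its own. From it the step has a 19.5 kcal/mol barrier in electronic energy above the complex of the two partners at ωB97M-V/def2-TZVP//B3LYP-D3(BJ)/def2-SVP in the gas phase. The matching figure on the free-energy rung is a 23.2 kcal/mol barrier in free energy (harmonic, 1 atm) above the complex of the two partners at ωB97M-V/def2-TZVP//B3LYP-D3(BJ)/def2-SVP in the gas phase. Counted from the complex of the two partners the barrier in electronic energy at B3LYP-D3(BJ)/def2-SVP in the gas phase is 6.9 kcal/mol higher than counted from the separated molecules. One caution: in a basis of this size each partner borrows the other's basis functions once the two are close, which lowers the complex and the transition state by a few kcal/mol against the separated molecules (basis-set superposition).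

Now to where the step leads. The step shows a -47.4 kcal/mol reaction energy in electronic energy between the minima at the two ends of the path at ωB97M-V/def2-TZVP//B3LYP-D3(BJ)/def2-SVP in the gas phase. It also shows a -46.3 kcal/mol reaction energy in electronic energy between the minima at the two ends of the path at B3LYP-D3(BJ)/def2-SVP in the gas phase. It ends on a -62.3 kcal/mol reaction energy in electronic energy between the separate, relaxed molecules of the two sides at ωB97M-V/def2-TZVP//B3LYP-D3(BJ)/def2-SVP in the gas phase. The blind forecast of -44.0 kcal/mol for the reaction energy in electronic energy between the separate, relaxed molecules of the two sides at ωB97M-V/def2-TZVP//B3LYP-D3(BJ)/def2-SVP in the gas phase was 18.3 kcal/mol too high.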